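What exactly changes in this step, and what sits at the atoms that react? Take the groups as they are drawn in `[CH3:1][OH:4].FC(F)[C:7](c1ccccn1)=[O:8]>>[CH2:1]=[O:4].FC(F)[C@@H:7](c1ccccn1)[OH:8]`: the carbonyl carbon C7 bears a difluoromethyl group and a pyridine ring, attached through the ring carbon next to the nitrogen, and O8 is its carbonyl oxygen. The step drawn here, read from left to right, is an uncatalysed transfer of two hydrogens from an alcohol to a carbonyl group. The alcohol is methanol: C1 carries three hydrogens, one of them H1, and O4 carries H4. The other reactant is a ketone. H1 passes from C1 to C7: H1-C1 breaks and H1-C7 forms. H4 passes from O4 to O8: O4-H4 breaks and H4-O8 forms. C1-O4 rises to a double bond, and the molecule that results is formaldehyde, `[CH2:1]=[O:4]`. C7-O8 drops to a single bond, and the molecule that results is the alcohol `[OH:8][C@H:7](c1ccccn1)C(F)F`, in which O8 carries the former H4. There C7 bears four different groups and is drawn with a defined configuration.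

As its zero a barrier has the separated molecules; the geometries are those optimised in the gas phase, and a solvent model enters by single-point energies on them; all barriers rest on electronic energies from B3LYP-D3(BJ)/def2-SVP. This step's barrier is 21.1 kcal/mol in the gas phase and 22.6 kcal/mol in a conductor-like polarizable continuum model of toluene, and the shift is +1.5 kcal/mol. With 249 steps of this class counted, the same change of medium shifts the barrier by +1.4 kcal/mol in the median, and by +1.0 kcal/mol to +1.7 kcal/mol in eight of ten; this step is one of the counted; it lies within that span. For a further step that belongs to this class, its barrier in the gas phase plus 1.4 kcal/mol stands for the one in the conductor-like model of toluene; the margin on that is 0.4 kcal/mol (so far does the span reach from its median); the margin tells how well the one medium's barrier can stand in for the other's, nothing on the continuum model's accuracy. On the present step 21.1 kcal/mol plus 1.4 kcal/mol comes out at 22.5 kcal/mol; in the conductor-like model of toluene the calculation finds 22.6 kcal/mol, a distance of 0.1 kcal/mol, inside the margin; the barrier in the gas phase, left as it is, lies 1.5 kcal/mol from the value computed in the conductor-like model of toluene. B3LYP-D3(BJ)/def2-SVP puts this step's gas-phase barrier too low: on the same geometries ωB97M-V/def2-TZVP gives 30.2 kcal/mol.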